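The forecaster thought of the ring nitrogen and of the methyl carbon on the charged sulfur when it saw the two structures. The step as drawn is `CC(=O)c1cc[n:2]cc1.C[S+:7](C)[CH3:5]>>CC(=O)c1cc[n+:2]([CH3:5])cc1.C[S:7]C`. As drawn, from left to right, this step is a bimolecular transfer of an alkyl group from an onium salt to an azine. Partner A is `CC(=O)c1cc[n:2]cc1`, which bears N2, and partner B is `C[S+:7](C)[CH3:5]`, which bears C5 and S7. Partner A has a six-membered ring with one nitrogen, N2, and an acetyl group on the ring carbon opposite N2. Partner B has three methyl groups on S7, which carries the formal positive charge, and C5 belongs to one of these methyl groups. On the right of the arrow that formal charge stands on N2, and S7 is part of a neutral sulfide with two methyl groups. The N2-C5 bond forms and the C5-S7 bond breaks. The acetyl group and the ring keep their connections in the drawing.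

The forecaster reasoned that N2 should attack C5 from the side opposite S7, with C5-S7 breaking in that same motion. The forecaster judged that the acetyl group would pull electron density away from N2. It reasoned that this weaker nucleophile should face a barrier raised relative to plain pyridine. On the other partner the forecaster argued that C5 should be an excellent site for attack. It assumed that the sulfide would be a good leaving group with a long and polarizable bond to carbon. It thought the other two methyl groups on S7 would be spectators. The forecaster concluded that the barrier should be typical of methyl transfers from sulfur to nitrogen heterocycles, and that it should be somewhat raised by the acetyl group. The forecaster guessed a length for each of the two bonds at the transition state. It pictured that transition state as central, with the migrating methyl group between N2 and S7.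

The account of the calculation can start with the shape of the path. The path runs in one stage, and the saddle point has a single imaginary frequency of 527i cm-1. Of the stretching of the two forming and breaking bonds in the imaginary mode, N2-C5 makes up 49%, and of the stretching of the two forming and breaking bonds in the imaginary mode, C5-S7 makes up 51%.

The distances come next, beginning with the bond that breaks. The path opens with a C5-S7 distance of 1.81 Å at the reactant end of the path. The optimised saddle point has a C5-S7 distance of 2.31 Å at the transition state, and the forecast of 2.30 Å for C5-S7 came out 0.01 Å too short, which counts as a hit. On the other side of the methyl group, the same saddle point has an N2-C5 distance of 2.06 Å, and the forecast of 2.10 Å for N2-C5 came out 0.04 Å too long, which counts as a hit. This bond arrives at an N2-C5 distance of 1.48 Å at the product end of the path.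

Bond orders give a second view of the same saddle point. Here by bond order is meant the Wiberg bond order in the IAO basis, by charge the IAO charge, at B3LYP-D3(BJ)/ma-def2-SVP (with p functions on hydrogen). The structure carries N2-C5 with a bond order of 0.38 at the transition state and C5-S7 with a bond order of 0.50. Counted as progress between the two ends of the path, N2-C5 stands at 39% of its change in bond order, and C5-S7 stands at 50% of its change in bond order. The two forming and breaking bonds have made 44% of their change in bond order on average. The blind forecast that the transition state would be central holds: the transition state is central.

What happens to the charge on the way to that point? Partner A has given up 0.30 e of charge at the transition state, and partner B has taken up 0.30 e of charge at the transition state. Atom by atom, N2 goes from a charge of -0.29 e on N2 at the reactant end of the path to a charge of -0.14 e on N2 at the transition state. The methyl carbon goes from a charge of -0.49 e on C5 at the reactant end of the path to a charge of -0.28 e on C5 at the transition state. The sulfur goes from a charge of 0.76 e on S7 at the reactant end of the path to a charge of 0.35 e on S7 at the transition state.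

Each partner also brings two frontier levels to the encounter. On one side stand the HOMO of partner A at -7.5 eV at B3LYP-D3(BJ)/ma-def2-SVP (with p functions on hydrogen) and the LUMO of partner A at -2.5 eV at B3LYP-D3(BJ)/ma-def2-SVP (with p functions on hydrogen). On the other side stand the HOMO of partner B at -9.4 eV at B3LYP-D3(BJ)/ma-def2-SVP (with p functions on hydrogen) and the LUMO of partner B at -0.3 eV at B3LYP-D3(BJ)/ma-def2-SVP (with p functions on hydrogen). Read across the two partners, the gap from the HOMO of partner A to the LUMO of partner B at B3LYP-D3(BJ)/ma-def2-SVP (with p functions on hydrogen), 7.2 eV, is larger than the gap from the HOMO of partner B to the LUMO of partner A at B3LYP-D3(BJ)/ma-def2-SVP (with p functions on hydrogen), 6.9 eV.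

The remaining question is the height of the barrier, and it needs a convention. Throughout, barriers are counted from the complex of the two partners; unless something else is named they are given in free energy (harmonic, 1 atm), in a conductor-like polarizable continuum model of acetonitrile, at ωB97X-D/def2-TZVP//B3LYP-D3(BJ)/ma-def2-SVP (with p functions on hydrogen); the geometries were optimised in that medium too. The step as a whole has a reaction energy in free energy (harmonic, 1 atm) between the minima at the two ends of the path at ωB97X-D/def2-TZVP//B3LYP-D3(BJ)/ma-def2-SVP (with p functions on hydrogen) in a conductor-like polarizable continuum model of acetonitrile that comes to -5.3 kcal/mol. A comparison with the gas phase comes next. Going from the gas phase to a conductor-like polarizable continuum model of acetonitrile at B3LYP-D3(BJ)/ma-def2-SVP (with p functions on hydrogen), both on the geometries optimised in a conductor-like polarizable continuum model of acetonitrile, in electronic energy, raises the barrier, counted from the complex of the two partners, by 2.9 kcal/mol. The last comparison runs across several functionals. On the geometries optimised at B3LYP-D3(BJ)/ma-def2-SVP (with p functions on hydrogen), the saddle point's and those of the minima on both sides, the barrier in free energy (harmonic, 1 atm) above the complex of the two partners in a conductor-like polarizable continuum model of acetonitrile comes to 22.2 kcal/mol at B3LYP-D3(BJ)/ma-def2-SVP (with p functions on hydrogen), 23.9 kcal/mol at B3LYP-D3(BJ)/def2-TZVP, 27.3 kcal/mol at M06-2X/def2-TZVP, 26.3 kcal/mol at PBE0-D3(BJ)/def2-TZVP and 28.7 kcal/mol at ωB97X-D/def2-TZVP. The blind forecast of 26.0 kcal/mol for the barrier in free energy (harmonic, 1 atm) above the complex of the two partners at ωB97X-D/def2-TZVP//B3LYP-D3(BJ)/ma-def2-SVP (with p functions on hydrogen) in a conductor-like polarizable continuum model of acetonitrile came out 2.7 kcal/mol too low.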